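`CC(=O)[C:5]#[N+:6][O-:2].C1CC[C:3](=[S:7])CC1`

Question: which bonds change in the step drawn here, and what does each molecule bring to it?

An acetyl group sits on C5 of the left-hand molecule, and C3 of the right-hand molecule is a member of a six-membered carbon ring. Drawn in full, the step is `CC(=O)[C:5]#[N+:6][O-:2].C1CC[C:3](=[S:7])CC1>>CC(=O)[C:5]1=[N:6][O:2][C:3]2(CCCCC2)[S:7]1`. The step drawn here, read from left to right, is a 1,3-dipolar cycloaddition of a nitrile oxide to a thiocarbonyl group.

The reactant side holds two molecules. The left-hand one, `CC(=O)[C:5]#[N+:6][O-:2]`, is acetyl nitrile oxide: C5 is triply bonded to N6, N6 carries a formal positive charge, and O2, bonded to N6, carries a formal negative charge. The right-hand one, `[S:7]=[C:3]1CCCCC1`, is cyclohexanethione, in which C3 is doubly bonded to S7. The product side holds one molecule, `CC(=O)[C:5]1=[N:6][O:2][C:3]2(CCCCC2)[S:7]1`, and it carries no formal charges. Two bonds are new on this side. C5-S7 forms, joining the carbon end of the nitrile oxide to the sulfur, and O2-C3 forms, joining its oxygen end to the thiocarbonyl carbon. C5-N6 drops to a double bond, and S7-C3 drops to a single bond. The new bonds close a five-membered ring: C5, N6 and O2 come from the left-hand molecule, C3 and S7 from the right-hand one. C3 belongs to this ring and to the six-membered carbon ring, and these two rings share that one atom.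

Throughout this class two molecules become one; the level is B3LYP-D3(BJ)/def2-SVP in the gas phase, for geometries and harmonic frequencies too; each reaction energy is the difference between the separate, relaxed molecules of the two sides: what the product side has, less what the reactant side has; each species counts as an ideal gas at 1 atm, 298.15 K. This step has an electronic reaction energy of -45.1 kcal/mol; in free energy it stands at -28.1 kcal/mol: a correction of +17.0 kcal/mol. +15.2 kcal/mol is the entropy term by itself: two freely moving molecules have become one, which trades translation and rotation for vibration; the remaining +1.8 kcal/mol of the correction comes from zero-point energy and thermal enthalpy. Whatever the class, over 22,021 computed steps in which two molecules become one, the largest with 28 non-hydrogen atoms, +18.1 kcal/mol is the median correction, and from +16.1 kcal/mol to +19.7 kcal/mol lie four in five; for a step whose class is not counted, that gives: electronic reaction energy plus 18.1 kcal/mol, margin 2.0 kcal/mol. That count is mostly of cycloadditions, though, and a whole class of any kind can lie outside its margin, often at about 15 kcal/mol. Counting this class alone, 71 steps give a median correction of +16.5 kcal/mol, four in five between +15.3 kcal/mol and +18.0 kcal/mol; this step's own correction lies inside that range. With the class known, add 16.5 kcal/mol to a further step's electronic reaction energy to get the one in free energy, with a margin of 1.5 kcal/mol (how far that range reaches from its median); neither margin says how accurate a reaction energy is at this level: each measures the spread of the correction. For this step the coarser estimate is -27.0 kcal/mol, the computed value -28.1 kcal/mol: 1.1 kcal/mol away, inside the coarser rule's margin of 2.0 kcal/mol. Worked with the class's median, -45.1 kcal/mol plus 16.5 kcal/mol comes to -28.6 kcal/mol, 0.5 kcal/mol from the computed -28.1 kcal/mol, inside the class's margin of 1.5 kcal/mol; the nearer estimate is the class's. On the same geometries the more reliable ωB97M-V/def2-TZVP gives this step an electronic reaction energy of -52.4 kcal/mol.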